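Come with me to the reactant end of the path, before any bond has started to change. Here is the whole step, with its reacting atoms numbered: `CC(=O)[N-:1][N+:5](C)=[CH2:4].C[C:7]#[C:8]Br>>CC(=O)[N:1]1[N:5](C)[CH2:4][C:8](Br)=[C:7]1C`. As drawn, from left to right, this step is a 1,3-dipolar cycloaddition of an azomethine imine to an alkyne.

What do you have in front of you at this end? Two separate molecules. Take the left one, `CC(=O)[N-:1][N+:5](C)=[CH2:4]`. Its reacting part is a chain of three atoms: N1, N5 and C4. N1 carries the formal negative charge, and besides N5 it has one neighbour, the carbonyl carbon of an acetyl group. N5 carries the formal positive charge and a methyl group, and a double bond joins it to C4. And C4 itself? It is a methylene end, with two hydrogens and no other group.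

Now the second molecule, `C[C:7]#[C:8]Br`. Here you see a triple bond between C7 and C8. C7 bears a methyl group and C8 bears a bromine atom, so each end of the triple bond has one group on it.

Which atoms become new neighbours? Read that from the product, `CC(=O)[N:1]1[N:5](C)[CH2:4][C:8](Br)=[C:7]1C`. C4-C8 forms, and this new bond ties the methylene end to the carbon with the bromine. N1-C7 forms, and this new bond ties the acetyl-bearing nitrogen to the carbon with the methyl group. That makes two bonds that form, and none that breaks.

What becomes of the multiple bonds you started with? C4-N5 drops to a single bond. C8-C7, a triple bond in the alkyne, is a double bond in the product. The formal charges on N1 and N5 are gone from the drawn product.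

Walk around the new structure and you count a five-membered ring: N1, N5, C4, C8, C7, and back to N1. What does each ring atom bear? N1 has its acetyl group, N5 its methyl group, and C4 its two hydrogens. C8 has its bromine and C7 its methyl group, and these two carbons share the ring's double bond. Every group stays on the atom that brought it.

At B3LYP-D3(BJ)/def2-SVP in the gas phase: electronic energies, counted from the complex of the two partners; a bond's progress is the share made of its change in Wiberg bond order between the path's two ends. The barrier comes to 15.0 kcal/mol, the reaction energy to -55.3 kcal/mol. At the saddle point C4-C8 measures 2.17 Å (bond order 0.33) and N1-C7 measures 2.55 Å (bond order 0.17). On the mean the two forming bonds have come 24% of their way at the saddle point; the 57 steps of its class computed alike show a median of 24%, eight of ten between 23% and 26%: this step lies at that median. These steps split at their median reaction energy, -58.7 kcal/mol: the more downhill half has its saddle points at a median of 24%, the other half at 25%: in this class the two halves do not part clearly; this step is of the less downhill half. Its class beside two others computed alike, in the order of their median reaction energies; each gives that median and the median of how far the bonds have come at the saddle points: this step's class, 57 steps: -58.7 kcal/mol, 24%; a rearrangement of an isocyanide to a nitrile, 195 steps: -19.3 kcal/mol, 61%; a 1,3-dipolar cycloaddition of nitrous oxide to an alkene, 71 steps: +0.9 kcal/mol, 42%. At the more reliable ωB97M-V/def2-TZVP the median reaction energy for the 1,3-dipolar cycloaddition of nitrous oxide to an alkene would be about -5 kcal/mol in place of +0.9 kcal/mol, so over half of the steps counted for it are downhill, not uphill.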